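I start at the reactant end, with nothing changed yet. I have two partners. One is the azide anion, `[N-:3]=[N+:7]=[N-:5]`, three nitrogens in a row, a negative formal charge on each terminal atom and a positive one on N7 in the middle. The other is `COC(=O)[CH2:4][Cl:2]`, a methyl ester whose carbonyl carbon carries the methylene C4, and C4 carries Cl2. On the product side I read `COC(=O)[CH2:4][N:3]=[N+:7]=[N-:5]` and `[Cl-:2]`.

I compare the two sides atom by atom. N3 was a free terminal nitrogen and is now attached to C4. So N3-C4 forms. Cl2 was attached to C4 and is now a free anion. So C4-Cl2 breaks. One bond forms, one bond breaks, both at the same carbon. The ester group is drawn the same on both sides. I leave it alone.

Now my questions. Does the path run through one stage or through several? Where in the stretch of bond changes does the transition state lie? Which of the two bonds at C4 has come further there? How high is the barrier?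

I need conventions, and I fix them now. For the bonds, bond orders are Wiberg bond orders in the IAO basis and charges are IAO charges. For the energies, energies are given in electronic energy at B3LYP-D3(BJ)/ma-def2-SVP (with p functions on hydrogen) in a conductor-like polarizable continuum model of acetonitrile, unless something else is named, and a barrier is counted from the complex of the two partners; the geometries were optimised in that medium too.

The shape comes next, and in the calculation the path has a single stage. That means one saddle point to look for and no intermediate to name.

I walk in from the reactant end. At my first stop I look at C4 and its two partners: how long is each contact, and what has been paid in energy? The computed path shows that 24% into the stretch of the path in which the bonds change, the electronic energy at B3LYP-D3(BJ)/ma-def2-SVP (with p functions on hydrogen) in a conductor-like polarizable continuum model of acetonitrile stands at 8.4 kcal/mol above the complex of the two partners; N3-C4 is 2.33 Å long (bond order 0.15), C4-Cl2 is 2.12 Å long (0.69).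

Next I want the top of the profile. Where is it? The calculation finds that the transition state lies at 40% of the stretch of the path in which the bonds change. I take the structure right there and look at the same two bonds again: 40% into the stretch of the path in which the bonds change, the electronic energy at B3LYP-D3(BJ)/ma-def2-SVP (with p functions on hydrogen) in a conductor-like polarizable continuum model of acetonitrile stands at 10.5 kcal/mol above the complex of the two partners; N3-C4 is 2.16 Å long (bond order 0.29), C4-Cl2 is 2.28 Å long (0.49). I also ask how that place is to be judged by the bonds themselves, and judged by how far the bond changes have come, the transition state is early.

Which bond has come further at the saddle point? Here at the transition state, C4-Cl2 is further along than N3-C4. I add one marker for each bond along the stretch. For the bond to chlorine, C4-Cl2 reaches half of its change at 41% of the stretch of the path in which the bonds change. For the bond to nitrogen, N3-C4 reaches half of its change at 58% of that stretch.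

Now I move on to the product side of the saddle point. What I look at is unchanged: the distance from N3 to C4, the distance from C4 to Cl2, and where the energy stands against my zero. At this stop, 77% into the stretch of the path in which the bonds change, the electronic energy at B3LYP-D3(BJ)/ma-def2-SVP (with p functions on hydrogen) in a conductor-like polarizable continuum model of acetonitrile stands at 1.8 kcal/mol below the complex of the two partners; N3-C4 is 1.77 Å long (bond order 0.70), C4-Cl2 is 2.61 Å long (0.11).

One question is left, the height of the climb. From the geometry's own level I get a 10.5 kcal/mol barrier in electronic energy above the complex of the two partners at B3LYP-D3(BJ)/ma-def2-SVP (with p functions on hydrogen) in a conductor-like polarizable continuum model of acetonitrile. A second energy evaluation on the same geometries yields a 16.9 kcal/mol barrier in electronic energy above the complex of the two partners at ωB97M-V/def2-TZVP//B3LYP-D3(BJ)/ma-def2-SVP (with p functions on hydrogen) in a conductor-like polarizable continuum model of acetonitrile.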